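We begin with what the forecaster could see: the drawn structures and the bonds that change, and no number of the calculation. Let us put the reaction on the board: `C[CH:4](O)/[CH:8]=[CH:7]/N.[O:5]=[CH2:9]>>C[CH:4](O)[CH:7](N)[CH:8]1[O:5][CH2:9]1`. Partner A is `C[CH:4](O)/[CH:8]=[CH:7]/N`, which bears C4, C7 and C8, and partner B is `[CH2:9]=[O:5]`, which bears O5 and C9. On the left, C8 carries C4 and is double-bonded to C7, and C7 carries the amino group. C4 carries the hydroxyl group and a methyl group. On the right, C4 is bonded to C7. The product holds a three-membered ring with one oxygen in it. So C7-C4 forms, C8-C9 forms, C8-O5 forms and C8-C4 breaks. C8-C7 and C9-O5 each drop to a single bond.

The forecaster pictured a shift of C4 across the former double bond, coupled to closure of the ring onto partner B. It reasoned that four bonds changing at once would be costly, and that nothing in the molecule would be set up to pay for this. The forecaster expected the main cost to lie in breaking a carbon-carbon single bond while the alkene gave up its conjugation with nitrogen. The forecaster pictured a bridged transition state with C4 roughly equidistant from C7 and C8. The forecaster expected C8-C4 to be shorter than C7-C4 at the saddle point, because migration should trail the onset of ring closure. The forecaster judged that the transition state would lie central on the path, since the cost would be spread over several bond changes and C4 would be midway across.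

Now we turn to the calculation. Unless something else is named, an energy here is an electronic energy at B3LYP-D3(BJ)/def2-SVP in the gas phase, and a barrier is counted from the separated molecules. The climb comes out as a 60.1 kcal/mol barrier in electronic energy above the separated molecules at B3LYP-D3(BJ)/def2-SVP in the gas phase. The blind forecast of 56.0 kcal/mol for the barrier in electronic energy above the separated molecules at B3LYP-D3(BJ)/def2-SVP in the gas phase was 4.1 kcal/mol too low.

How is that energy shared between the partners? Partner A takes 76.7 kcal/mol of electronic energy to distort partner A into its transition-state shape at B3LYP-D3(BJ)/def2-SVP in the gas phase. Partner B takes 28.0 kcal/mol of electronic energy to distort partner B into its transition-state shape at B3LYP-D3(BJ)/def2-SVP in the gas phase. Against these stands an electronic interaction energy of -44.5 kcal/mol between the two distorted partners at the transition state at B3LYP-D3(BJ)/def2-SVP in the gas phase.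

Next, the geometry of the saddle point. At the new bond to C7, the optimised structure has C7-C4 measuring 2.17 Å at the transition state. The forecast of 2.05 Å for C7-C4 was 0.12 Å too short, which counts as a hit. At the old bond to C4 from C8, we have C8-C4 measuring 1.51 Å at the reactant end of the path and C8-C4 measuring 2.05 Å at the transition state. The forecast of 1.85 Å for C8-C4 was 0.20 Å too short. For the two bonds to partner B we find C8-C9 measuring 1.51 Å and C8-O5 measuring 2.07 Å. For comparison we note C8-C9 measuring 1.47 Å at the product end of the path and C8-O5 measuring 1.42 Å.

Before we look at electrons, a word on conventions: the charges are IAO charges and the bond orders are of Wiberg's kind, in the IAO basis. Which way does charge move? Partner A has given up 0.55 e of charge at the transition state, and partner B has taken up 0.55 e of charge at the transition state. Beside that we can write the orbitals: the gap from the HOMO of partner B to the LUMO of partner A, 8.4 eV, is larger than the gap from the HOMO of partner A to the LUMO of partner B, 4.2 eV. At O5 we see a charge of -0.38 e on O5 at the reactant end of the path and a charge of -0.66 e on O5 at the transition state.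

As for the course of the reaction, the path runs in one stage. Along the path C8-C9 changes before C7-C4, and along the path C8-C9 changes before C8-C4. How far has each bond come? C7-C4 stands at 33% of its change in bond order at the transition state, and C8-C4 stands at 63% of its change in bond order. C8-C9 stands at 95% of its change in bond order, while C8-O5 stands at 30% of its change in bond order. On average the four forming and breaking bonds stand at 55% of their change in bond order. The blind forecast that the transition state would be central holds: the saddle point is central.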